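We have a butane chain whose two middle carbons each carry a methyl group and oxygen substituents: one holds a methoxy and a hydroxyl group, its neighbour two hydroxyl groups. Here is the step with its labels: `C[O:9][C@:1](C)(O)[C:3](C)(O)[OH:7]>>C[O:9][C@@:3](C)(O)[C:1](C)(O)[OH:7]`. The methoxy group and one hydroxyl group trade places across the central carbon-carbon bond: C1-O7 and C3-O9 form, C1-O9 and C3-O7 break, and the four reacting atoms make a ring of four at the transition state.

The IAO charges on the labelled atoms, at B3LYP-D3(BJ)/def2-SVP, in e, each at the reactant end of the path, at the transition state and at the product end: C1 0.37, 0.41, 0.38; O9 -0.40, -0.62, -0.40; C3 0.39, 0.43, 0.39; O7 -0.54, -0.70, -0.54.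

O9 is the methoxy oxygen, bonded to its own methyl group, and O7 is the oxygen of the hydroxyl group that migrates the other way. In the calculation, O9 is more negative at the transition state than at either end of the path: by 0.22 e than at the reactant end, by 0.22 e than at the product end; O7 is more negative at the transition state than at either end of the path: by 0.16 e than at the reactant end, by 0.16 e than at the product end.

Again reactant end, transition state, product end of the path: the Wiberg orders (IAO basis, at B3LYP-D3(BJ)/def2-SVP) of the bonds that change: C1-O7 0.03, 0.36, 0.98; C3-O9 0.03, 0.22, 0.94; C1-O9 0.96, 0.27, 0.03; C3-O7 0.96, 0.30, 0.02.

C1-O9 ties the methoxy oxygen to the carbon it starts on, and C3-O9 ties it to the neighbouring carbon where it arrives. We read that of the bonds that form or break, C1-O9, which breaks, has come furthest at the transition state, 75% of its change in bond order, and C3-O9, which forms, least, 20%.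

A synchronicity of 1 would mean that the bonds that form or break (C1-O7, C3-O9, C1-O9 and C3-O7) have all gone through the same share of their change in bond order at the transition state; it is 0.70.

The transition state has a single imaginary frequency of 720i cm-1; of the stretching of the four forming and breaking bonds in that mode C1-O7 and C1-O9 make up the largest shares, 32% and 28%.

Each of the two migrating oxygens, O9 and O7, sits at the end of two changing bonds, one to each carbon of the central pair.

The Wiberg orders of an atom's own changing bonds, summed at the reactant end of the path, then at the transition state, then at the product end: O9 (C3-O9 and C1-O9): 0.99, 0.49, 0.97, with its lowest value at the transition state; O7 (C1-O7 and C3-O7): 0.99, 0.66, 1.00, with its lowest value at the transition state.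

Of every 100 labelled atoms, in the steps computed for this set as this one was, that have two or more changing bonds and are more negative at the transition state than at either end of the path, the sum of these bonds' orders is lowest at the transition state, by 0.10 or more against both ends, in 95, neither lowest nor highest by that much in 5, and highest in 0; O9 is one of the 95 with the lowest sum at the transition state; O7 is one of the 95 with the lowest sum at the transition state.

For this exchange of the methoxy group and the hydroxyl group between the two central carbons, we find an 83.3 kcal/mol barrier in electronic energy above the minimum at the reactant end of the path at ωB97M-V/def2-TZVP//B3LYP-D3(BJ)/def2-SVP in the gas phase.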